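The fluoro member is `F[C:4](=[CH2:7])[CH:8]=[O:1].C1CO[CH:2]=[CH:9]C1>>F[C:4]1=[CH:8][O:1][C@@H:2]2OCCC[C@@H:9]2[CH2:7]1` and the chloro member is `Cl[C:4](=[CH2:7])[CH:8]=[O:1].C1CO[CH:2]=[CH:9]C1>>Cl[C:4]1=[CH:8][O:1][C@@H:2]2OCCC[C@@H:9]2[CH2:7]1`. Taken from left to right as drawn, each of the two reactions is a hetero-Diels-Alder reaction of a heterodiene with an alkene.

The single change between the two structures is the halogen on C4: fluorine in the fluoro member, chlorine in the chloro member. In both members the left-hand side holds two separate molecules. One is an open chain running O1, C8, C4, C7, with a double bond between O1 and C8 and another between C4 and C7. The other is a six-membered ring with one ring oxygen, and its double bond lies between C2 and C9, with C2 bonded to that ring oxygen. The right-hand side is one molecule of two six-membered rings sharing C2 and C9. Two bonds are new there: C7-C9 forms and O1-C2 forms. They close the second ring, which holds O1, C8, C4, C7, C9 and C2. No pair of bonded atoms comes apart. C7-C4 drops to a single bond, C8-O1 drops to a single bond and C9-C2 drops to a single bond, while C4-C8 rises to a double bond. On both sides the halogen sits directly on C4, an atom whose bonds change, and C4 is bonded to C7, which carries one of the new bonds.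

A reaction energy is, for both members, the difference between the separate, relaxed molecules of the two sides, left-hand side subtracted from right-hand side; lower means further towards the negative; at 1.0 kcal/mol or less apart, two reaction energies are too close to call; only the medium changes; the reaction energies stay electronic and at B3LYP-D3(BJ)/def2-SVP; the same structures, those optimised in the gas phase, are used in both media. For the reaction energy in the gas phase the calculation returns -32.2 kcal/mol for the fluoro member and -34.5 kcal/mol for the chloro member; the two differ by 2.3 kcal/mol, with the chloro member the lower. In a conductor-like polarizable continuum model of acetonitrile, -30.8 kcal/mol is computed as the reaction energy of the fluoro member, -33.1 kcal/mol as that of the chloro member; the two differ by 2.3 kcal/mol, with the chloro member the lower. On paper, the chloro member's reaction forwards and the fluoro member's backwards add up to an exchange, whose energy is the chloro member's reaction energy less the fluoro member's. On going from the gas phase to the conductor-like model of acetonitrile the reaction energy of the fluoro member shifts by +1.4 kcal/mol, the one of the chloro member by +1.4 kcal/mol; the difference is -2.3 kcal/mol both times: unchanged to the tenth. For 112 counted pairs from 141 reactions of the class, a pair's difference changes by a median of 0.6 kcal/mol, against 2.4 kcal/mol for a reaction energy alone, both as sizes; in eight pairs out of ten the change is 1.3 kcal/mol or less; 76 pairs can be ranked in the gas phase, and in the conductor-like model of acetonitrile the ranking is unchanged in 73, reversed in none and lost, as too close, in 3; this pair was itself counted for the class. Looking ahead to the next pair of this class, take the difference in the conductor-like model of acetonitrile to be its value in the gas phase: within 1.3 kcal/mol of that value eight times out of ten; in 73 of the 76 ranked pairs the lower member stays the same; for a single reaction energy the median shift is 2.4 kcal/mol: at least twice a difference's 0.6 kcal/mol; the counts compare one setting with the other and give no verdict on the continuum model. The rule holds exactly here: the difference is the same to the tenth at both settings; the ranking is the same both times: the chloro member lies lower in the gas phase and in the conductor-like model of acetonitrile.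

How often such an estimate holds was counted on some computed cases of the class; for further cases it may hold less often.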